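`c1cc(/[CH:7]=[CH:6]\[CH2:8][N:1]=[N+:9]=[N-:2])ccn1>>c1cc([C@@H:7]([N:2]=[N+:9]=[N-:1])[CH:6]=[CH2:8])ccn1`

`CC(C)(C)/[CH:7]=[CH:6]\[CH2:8][N:1]=[N+:9]=[N-:2]>>CC(C)(C)[C@H:7]([CH:6]=[CH2:8])[N:2]=[N+:9]=[N-:1]`

The pair shown is made of two reactions of a single class: each time, from left to right as drawn, a [3,3]-sigmatropic shift of an allylic azide (Winstein rearrangement).

Both reactions share one frame: a chain of three carbons, C8, C6 and C7, and a chain of three nitrogens, N1, N9 and N2, with the varied group at the C7 end. On the left-hand side of each stands an allylic azide: C8 is a methylene carbon bonded to N1, N2 is the free end of the azide, and C6 and C7 share the double bond. On the right-hand side stands an isomer: C7 carries the azide through N2, N1 is the free end, and C8 is a terminal methylene carbon double-bonded to C6. The N2-C7 bond is new on the right-hand side, and the N1-C8 bond is gone. C8-C6 rises to a double bond and C6-C7 drops to a single bond. On the right-hand side, C7 is a stereocentre bonded to hydrogen, N2, C6 and the varied group. The 4-pyridyl member has a pyridine ring as this group, bonded through the ring carbon opposite the ring nitrogen. The tert-butyl member has a quaternary carbon bearing three methyl groups. In each member, on both sides, the group stands directly on C7, an atom whose bonds change.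

For both members the reaction energy is taken between the reactant and the product, each at its lowest located minimum, right-hand side less left-hand side; structures are not part of the comparison: reactants and products are those optimised at B3LYP-D3(BJ)/def2-SVP for both levels; which member has the lower, that is the more negative, reaction energy is said only for differences above 1.0 kcal/mol; the four reaction energies are electronic energies, computed for the gas phase.

The 4-pyridyl member's reaction energy at B3LYP-D3(BJ)/def2-SVP amounts to 3.8 kcal/mol, the tert-butyl member's to -3.2 kcal/mol; the two differ by 7.0 kcal/mol, with the tert-butyl member the lower.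

The 4-pyridyl member has a reaction energy of 3.4 kcal/mol at B3LYP-D3(BJ)/def2-TZVP, the tert-butyl member one of -2.8 kcal/mol; the tert-butyl member's reaction energy is the lower of the two, by 6.2 kcal/mol.

The difference, the tert-butyl member's reaction energy less the 4-pyridyl member's, is itself a reaction energy: that of a formal exchange, the tert-butyl member's reaction run forwards and the 4-pyridyl member's run backwards.

On going from B3LYP-D3(BJ)/def2-SVP to B3LYP-D3(BJ)/def2-TZVP the reaction energy of the 4-pyridyl member shifts by -0.4 kcal/mol, the one of the tert-butyl member by +0.4 kcal/mol; the difference between the two changes by 0.8 kcal/mol, from -7.0 kcal/mol to -6.2 kcal/mol.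

In this class, where 107 pairs of 83 reactions are counted, the median shift of a reaction energy is 0.3 kcal/mol in size, the median change of a difference 0.4 kcal/mol; eight in ten differences change by 0.9 kcal/mol or less; for the 83 pairs that can be ranked at B3LYP-D3(BJ)/def2-SVP, the ranking at B3LYP-D3(BJ)/def2-TZVP is the same in 81, reversed in none and too close to call in 2; the pairs counted for the class include this pair.

Looking ahead to the next pair of this class, take the difference as it stands at B3LYP-D3(BJ)/def2-SVP and use that value at B3LYP-D3(BJ)/def2-TZVP: eight pairs out of ten stay within 0.9 kcal/mol; of the 83 ranked pairs the ranking survives in 81; here the difference is no steadier than a single reaction energy, whose median shift is 0.3 kcal/mol against 0.4 kcal/mol; agreement between the two settings is counted; the accuracy of either level is a separate matter.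

This pair's own difference changes by 0.8 kcal/mol between the two settings, within the rule's 0.9 kcal/mol; the tert-butyl member stays the lower member, at B3LYP-D3(BJ)/def2-SVP and at B3LYP-D3(BJ)/def2-TZVP.

How often such an estimate holds was counted on some computed cases of the class; for further cases it may hold less often.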